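What happens to the labelled atoms in `CC(=O)[N-:5][N+:1](C)=[CH2:2].COB(OC)[C:9]#[CH:3]>>COB(OC)[C:9]1=[CH:3][N:5](C(C)=O)[N:1](C)[CH2:2]1`, and how high is the barrier of this step? The step drawn here, read from left to right, is a 1,3-dipolar cycloaddition of an azomethine imine to an alkyne. In `CC(=O)[N-:5][N+:1](C)=[CH2:2]`, N5 carries an acetyl group and a formal negative charge. Its neighbour N1 carries a methyl group and a formal positive charge, and a double bond joins N1 to the methylene carbon C2. In `COB(OC)[C:9]#[CH:3]`, C9 and C3 are the two ends of a carbon-carbon triple bond: C9 carries a boron atom with two methoxy groups, and C3 carries a hydrogen. Two bonds form: C2-C9 and N5-C3. C2-N1 drops to a single bond, and the triple bond C9-C3 drops to a double bond. The product `COB(OC)[C:9]1=[CH:3][N:5](C(C)=O)[N:1](C)[CH2:2]1` has a new five-membered ring with two adjacent nitrogens and no formal charges. In that ring C9 bears the boron atom and is double-bonded to C3, C3 now bears N5 beside its hydrogen, and C2 is a methylene joining N1 to C9. Barriers from the separated molecules, in electronic energy, in the gas phase, on geometries optimised at B3LYP-D3(BJ)/def2-SVP. At M06-2X/def2-TZVP this step's barrier is 9.4 kcal/mol, at ωB97M-V/def2-TZVP 9.1 kcal/mol: a move by -0.3 kcal/mol. Of its class 54 steps are computed alike: for them that move has a median of -0.8 kcal/mol, and eight of ten lie between -1.3 kcal/mol and -0.4 kcal/mol: this step lies over the upper end of that span. For a next step computed alike expect the barrier at ωB97M-V/def2-TZVP within 0.5 kcal/mol of its barrier at M06-2X/def2-TZVP plus the class's median: of the steps counted, eight of ten or more bear that out. On this step itself the barrier at M06-2X/def2-TZVP lies 0.3 kcal/mol from the one at ωB97M-V/def2-TZVP; the median added brings it to 8.6 kcal/mol, 0.5 kcal/mol away: within the allowance; here the barrier at M06-2X/def2-TZVP taken as it is lies nearer than the sum; that allowance is the span's longer side from the median: a step can lie beyond the end nearer the median and within the allowance. None of the 54 steps counted is this step.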